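Start with what the drawing shows. In `CC(=O)N/[CH:5]=[CH:8]/[CH2:1][CH2:2]/[CH:7]=[CH:6]/C` the acetamide nitrogen sits on C5, one end of the C8-C5 double bond, and a methyl group sits on C6, one end of the C6-C7 double bond. Between the two alkenes lie two methylene carbons, C1 and C2, joined by a single bond. The product is `CC(=O)N[C@@H:5]([C@@H:6](C)[CH:7]=[CH2:2])[CH:8]=[CH2:1]`.

Which bonds must change to get there? C6-C5 forms, and it joins the carbon bearing nitrogen to the carbon bearing the methyl group. C2-C1 breaks. C7-C2 rises to a double bond and so does C1-C8, so both methylene carbons end as terminal alkene carbons. C6-C7 drops to a single bond, and C8-C5 drops to a single bond as well. At the saddle point the reacting atoms form a ring of six atoms, in the boat shape. The saddle point and the minima on both sides of it were optimised at B3LYP-D3(BJ)/def2-SVP; every other level is a single point on those structures.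

What has to be fixed before any energy can be quoted? The convention: what follows is electronic energy at B3LYP-D3(BJ)/def2-SVP in the gas phase wherever nothing else is named, with each barrier counted from the minimum at the reactant end of the path.

How does the barrier of this step depend on the level chosen? Take the same functional name with another basis set to begin with: set against B3LYP-D3(BJ)/def2-SVP, B3LYP/6-31G(d)//B3LYP-D3(BJ)/def2-SVP raises the barrier, counted from the minimum at the reactant end of the path, by 6.4 kcal/mol, both in electronic energy in the gas phase (this shift includes the effect of dropping the dispersion correction). What of another level with that basis set? Here set against B3LYP-D3(BJ)/def2-SVP, M06-2X/6-31G(d)//B3LYP-D3(BJ)/def2-SVP raises the barrier, counted from the minimum at the reactant end of the path, by 6.8 kcal/mol, both in electronic energy in the gas phase. With the basis set of the geometry again, set against B3LYP-D3(BJ)/def2-SVP, PBE0-D3(BJ)/def2-SVP//B3LYP-D3(BJ)/def2-SVP raises the barrier, counted from the minimum at the reactant end of the path, by 4.2 kcal/mol, both in electronic energy in the gas phase. Two levels remain. For one of them, set against B3LYP-D3(BJ)/def2-SVP, ωB97M-V/def2-TZVP//B3LYP-D3(BJ)/def2-SVP raises the barrier, counted from the minimum at the reactant end of the path, by 7.6 kcal/mol, both in electronic energy in the gas phase. For the other, set against B3LYP-D3(BJ)/def2-SVP, ωB97X-D/def2-TZVP//B3LYP-D3(BJ)/def2-SVP raises the barrier, counted from the minimum at the reactant end of the path, by 8.1 kcal/mol, both in electronic energy in the gas phase.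

A shift answers only part of the question. How high does the saddle point stand at each level? In the calculation, keeping the structures of the saddle point and of the minima on both sides as B3LYP-D3(BJ)/def2-SVP gave them, the barrier in electronic energy above the minimum at the reactant end of the path in the gas phase is 40.4 kcal/mol at B3LYP-D3(BJ)/def2-SVP, 46.8 kcal/mol at B3LYP/6-31G(d), 47.2 kcal/mol at M06-2X/6-31G(d), 44.6 kcal/mol at PBE0-D3(BJ)/def2-SVP, 48.0 kcal/mol at ωB97M-V/def2-TZVP and 48.5 kcal/mol at ωB97X-D/def2-TZVP.

And where does the product end lie? The geometry's own level yields a 7.4 kcal/mol reaction energy in electronic energy between the minima at the two ends of the path at B3LYP-D3(BJ)/def2-SVP in the gas phase. Next in the order stands an 11.1 kcal/mol reaction energy in electronic energy between the minima at the two ends of the path at B3LYP/6-31G(d)//B3LYP-D3(BJ)/def2-SVP in the gas phase. Then comes a 6.6 kcal/mol reaction energy in electronic energy between the minima at the two ends of the path at M06-2X/6-31G(d)//B3LYP-D3(BJ)/def2-SVP in the gas phase, and behind it an 8.3 kcal/mol reaction energy in electronic energy between the minima at the two ends of the path at PBE0-D3(BJ)/def2-SVP//B3LYP-D3(BJ)/def2-SVP in the gas phase. The single points of the remaining two levels yield a 4.7 kcal/mol reaction energy in electronic energy between the minima at the two ends of the path at ωB97M-V/def2-TZVP//B3LYP-D3(BJ)/def2-SVP in the gas phase and a 6.2 kcal/mol reaction energy in electronic energy between the minima at the two ends of the path at ωB97X-D/def2-TZVP//B3LYP-D3(BJ)/def2-SVP in the gas phase.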